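In `C[C@H:2]1[CH:4]=[C:5](c2cccc(C#N)c2)[CH2:9][S:3]1(=O)=O>>C/[CH:2]=[CH:4]\[C:5](c1cccc(C#N)c1)=[CH2:9].O=[S:3]=O` the bonds at stake are C2-S3 and C9-S3, and both break. Within the carbon chain, C2-C4 rises to a double bond, C5-C9 rises to a double bond, and C4-C5 drops to a single bond. The reactant is a five-membered ring of C2, C4, C5, C9 and S3. C2 carries the methyl group, C5 carries the benzene ring with the cyano group, and S3 carries two oxygens and leaves with them as sulfur dioxide. The step drawn here, read from left to right, is a cheletropic loss of sulfur dioxide from a 3-sulfolene to a diene.

The saddle point and the minima on both sides were optimised at B3LYP-D3(BJ)/def2-SVP, and every other level here is a single point on those geometries. How high is the saddle point at the level of the geometry itself? The level is B3LYP-D3(BJ)/def2-SVP in the gas phase and the energies are given in electronic energy, unless something else is named; a barrier is counted from the reactant at its lowest located minimum. The climb comes out as a barrier of 23.3 kcal/mol in electronic energy above the reactant at its lowest located minimum at B3LYP-D3(BJ)/def2-SVP in the gas phase.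

What do the single points say of the same saddle point? Take them one functional after another, and within each functional one basis set after another. The opening single point yields a barrier of 34.1 kcal/mol in electronic energy above the reactant at its lowest located minimum at M06-2X/6-31G(d)//B3LYP-D3(BJ)/def2-SVP in the gas phase. Its companion with the same functional shows a barrier of 35.8 kcal/mol in electronic energy above the reactant at its lowest located minimum at M06-2X/def2-TZVP//B3LYP-D3(BJ)/def2-SVP in the gas phase. The next pair brings a barrier of 31.0 kcal/mol in electronic energy above the reactant at its lowest located minimum at PBE0-D3(BJ)/def2-SVP//B3LYP-D3(BJ)/def2-SVP in the gas phase and a barrier of 36.5 kcal/mol in electronic energy above the reactant at its lowest located minimum at PBE0-D3(BJ)/def2-TZVP//B3LYP-D3(BJ)/def2-SVP in the gas phase. The closing single point returns a barrier of 37.7 kcal/mol in electronic energy above the reactant at its lowest located minimum at ωB97M-V/def2-TZVP//B3LYP-D3(BJ)/def2-SVP in the gas phase.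

What separates the two ends of the step? The level of the geometry delivers a reaction energy in electronic energy between the separate, relaxed molecules of the two sides at B3LYP-D3(BJ)/def2-SVP in the gas phase that comes to 11.4 kcal/mol. The opening pair of single points brings a reaction energy in electronic energy between the separate, relaxed molecules of the two sides at M06-2X/6-31G(d)//B3LYP-D3(BJ)/def2-SVP in the gas phase that comes to 18.5 kcal/mol and a reaction energy in electronic energy between the separate, relaxed molecules of the two sides at M06-2X/def2-TZVP//B3LYP-D3(BJ)/def2-SVP in the gas phase that comes to 19.3 kcal/mol. The next pair brings a reaction energy in electronic energy between the separate, relaxed molecules of the two sides at PBE0-D3(BJ)/def2-SVP//B3LYP-D3(BJ)/def2-SVP in the gas phase that comes to 22.6 kcal/mol and a reaction energy in electronic energy between the separate, relaxed molecules of the two sides at PBE0-D3(BJ)/def2-TZVP//B3LYP-D3(BJ)/def2-SVP in the gas phase that comes to 27.5 kcal/mol. The closing single point returns a reaction energy in electronic energy between the separate, relaxed molecules of the two sides at ωB97M-V/def2-TZVP//B3LYP-D3(BJ)/def2-SVP in the gas phase that comes to 19.7 kcal/mol.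

How far does each single point stand from the barrier at the level of the geometry? Taken in the same order, for the opening single point, set against B3LYP-D3(BJ)/def2-SVP, M06-2X/6-31G(d)//B3LYP-D3(BJ)/def2-SVP raises the barrier, counted from the reactant at its lowest located minimum, by 10.8 kcal/mol, both in electronic energy in the gas phase. For its companion, set against B3LYP-D3(BJ)/def2-SVP, M06-2X/def2-TZVP//B3LYP-D3(BJ)/def2-SVP raises the barrier, counted from the reactant at its lowest located minimum, by 12.5 kcal/mol, both in electronic energy in the gas phase. Turning to the next pair, set against B3LYP-D3(BJ)/def2-SVP, PBE0-D3(BJ)/def2-SVP//B3LYP-D3(BJ)/def2-SVP raises the barrier, counted from the reactant at its lowest located minimum, by 7.7 kcal/mol, both in electronic energy in the gas phase. For the second member of that pair, set against B3LYP-D3(BJ)/def2-SVP, PBE0-D3(BJ)/def2-TZVP//B3LYP-D3(BJ)/def2-SVP raises the barrier, counted from the reactant at its lowest located minimum, by 13.2 kcal/mol, both in electronic energy in the gas phase. Finally, set against B3LYP-D3(BJ)/def2-SVP, ωB97M-V/def2-TZVP//B3LYP-D3(BJ)/def2-SVP raises the barrier, counted from the reactant at its lowest located minimum, by 14.4 kcal/mol, both in electronic energy in the gas phase.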